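Question: for the hydrogen shift `C1O[CH:3]=[N:6][CH2:4]1>>C1[O+]=[CH:3][NH:6][CH-:4]1`, which bonds change, what does the saddle point look like, and how high is the barrier?

The reactant `[CH:3]1=[N:6][CH2:4]CO1` is a five-membered ring. C4 is a saturated ring carbon that bears H4 and is bonded directly to N6. N6 is doubly bonded to C3, and C3 carries the ring oxygen on its other side. In the product `[CH:3]1=[O+]C[CH-:4][NH:6]1` the hydrogen sits on nitrogen, C4 is drawn with a negative formal charge and the ring oxygen with a positive one. So C4-H4 breaks and N6-H4 forms, and the reacting atoms C4, H4 and N6 make a ring of three atoms at the transition state.

The forecaster reasoned that a triangle of this kind is electronically unfavourable and that the charge-separated product would lie high in energy. It reasoned that the shift would add a further cost on top of that, so the barrier was expected to be high. The forecaster inferred that the transition state should look like the product, with C4-H4 expected to be substantially stretched and N6-H4 expected to be close to its final length. The forecaster thought that the total bonding to the migrating hydrogen would be reduced in the triangle, so it expected C4-H4 to be further along than N6-H4.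

The energies at ωB97X-D3/def2-TZVP are electronic energies in the gas phase, each side as the set optimised it: the energies and the saddle point come from the data set of Grambow, Pattanaik and Green, which checked that the motion of the imaginary mode fits the bonds that change and reports no path followed down from the saddle point. Ours, at B3LYP-D3(BJ)/def2-SVP on the set's geometries, are the bond orders (Wiberg, IAO basis), the IAO charges and any energy named at that level.

The optimised saddle point has lengths of 1.11 Å for N6-H4 and 1.52 Å for C4-H4 at the transition state. For reference, the two sides show C4-H4 measuring 1.09 Å in the reactant and N6-H4 measuring 1.01 Å in the product. On the new bond to nitrogen: the blind forecast of 1.17 Å for N6-H4 at the transition state was 0.06 Å too long, which counts as a hit. The forecast of 1.35 Å for C4-H4 was 0.17 Å too short. The bond orders tell how far each has come: N6-H4 has made 69% of its change in bond order, and C4-H4 has made 72% of its change in bond order. As to the comparison of the two, the blind forecast that C4-H4 would be further along than N6-H4 at the transition state stays open: the calculation does not settle it. The neighbouring bond in the ring is also affected, with a bond order of 1.55 for N6-C3 at the transition state. Regarding its position, this is a late transition state.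

Now the energies. The calculation finds an 86.2 kcal/mol barrier above the reactant. Set against this number, the blind forecast of 82.0 kcal/mol for the barrier was 4.2 kcal/mol too low. The two sides differ by a reaction energy that comes to 55.3 kcal/mol. The way back has a 31.0 kcal/mol reverse barrier above the product.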